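On seeing `[H][H]` set beside `[H]/[N:7]=[N:1]/[C:8]1(C)C=[CH:9]1`, the forecaster thought of both hydrogen atoms passing at once onto the ends of a chain of four atoms. As drawn, C9-Ha forms and N7-Hb forms, Hb-Ha breaks, and the ring bond C8-C9 breaks, which opens the three-membered carbon ring; the product is `[CH2:9]=C/[C:8](C)=[N:1]\[NH2:7]`. The forecaster reasoned that the bond between the two hydrogen atoms is strong and nonpolar, and it reasoned that such a transfer should therefore be costly in the approach. Against this, the forecaster argued that opening the small ring would supply a driving force. It reasoned further that exchanging the nitrogen-nitrogen double bond for two bonds to hydrogen and a carbon-nitrogen double bond should add to that drive. The barrier was expected to be pulled down accordingly. On geometry, the forecaster judged that the drive should keep the transition state from being late. It also thought that the bond between the hydrogen atoms would have to stretch before the new bonds take hold, and it concluded that the structure should be central. The bond from C9 to Ha was expected to be still long at that point.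

For what follows the two molecules need names: partner A is `[H][H]`, which bears Ha and Hb, and partner B is `[H]/[N:7]=[N:1]/[C:8]1(C)C=[CH:9]1`, which bears N1, N7, C8 and C9. The optimised saddle point, in which the reacting atoms form a ring of six atoms, carries a single imaginary frequency of 1441i cm-1. In that structure the calculation finds C9-Ha measuring 1.56 Å at the transition state, against C9-Ha measuring 1.09 Å at the product end of the path. On this distance, the blind forecast of 1.48 Å for C9-Ha at the transition state came out 0.08 Å too short, which counts as a hit. The bond within partner A appears as Hb-Ha measuring 0.95 Å, where the path starts from Hb-Ha measuring 0.76 Å at the reactant end of the path. The blind forecast of 1.05 Å for Hb-Ha at the transition state came out 0.10 Å too long, which counts as a hit. The ring bond is found as C8-C9 measuring 1.58 Å, and of the stretching of the four forming and breaking bonds in the imaginary mode, C8-C9 makes up 0%.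

How far each bond has come is a matter of bond orders, and a convention is needed: by bond order is meant the Wiberg bond order in the IAO basis, by charge the IAO charge, at B3LYP-D3(BJ)/def2-SVP. By that measure Hb-Ha has made 54% of its change in bond order at the transition state, while C8-C9 has made 12% of its change in bond order. For the two new bonds, N7-Hb has made 46% of its change in bond order and C9-Ha has made 34% of its change in bond order. Across the set, on average the four forming and breaking bonds stand at 37% of their change in bond order. Regarding the place of the saddle point along the path, the blind forecast that the transition state would be central does not hold: the saddle point is early. As to the course of events, the path runs in two stages through a single transition state, with no minimum between them, and along the path Hb-Ha changes before C8-C9.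

The energies come next, under one convention: unless something else is named, an energy here is an electronic energy at ωB97M-V/def2-TZVP on geometries from B3LYP-D3(BJ)/def2-SVP in the gas phase, and a barrier is counted from the complex of the two partners. The two ends of the path are separated by a -67.7 kcal/mol reaction energy in electronic energy between the minima at the two ends of the path at ωB97M-V/def2-TZVP//B3LYP-D3(BJ)/def2-SVP in the gas phase. A second functional on the same geometries yields a 44.0 kcal/mol barrier in electronic energy above the complex of the two partners at M06-2X/def2-TZVP//B3LYP-D3(BJ)/def2-SVP in the gas phase. The reference value for this case is a 43.1 kcal/mol barrier in electronic energy above the complex of the two partners at ωB97M-V/def2-TZVP//B3LYP-D3(BJ)/def2-SVP in the gas phase. Set against that figure, the blind forecast of 30.0 kcal/mol for the barrier in electronic energy above the complex of the two partners at ωB97M-V/def2-TZVP//B3LYP-D3(BJ)/def2-SVP in the gas phase came out 13.1 kcal/mol too low.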